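Start with the groups on the carbons that will react. In `O=[C:3]=[CH:2]C(F)(F)F`, the ketene end C2 carries one hydrogen and a trifluoromethyl group, and beside it stands C3, the carbon that also holds the oxygen. In `CC(C)[C:7](C)=[C:9]=O`, the ketene end C7 carries a methyl group and an isopropyl group, and beside it stands C9, again the carbon that holds the oxygen. The product as drawn is `CC(C)[C@:7]1(C)[C:3](=O)[C@@H:2](C(F)(F)F)[C:9]1=O`. The step drawn here, read from left to right, is a [2+2] cycloaddition of two ketenes to a cyclobutane-1,3-dione.

Each molecule brings the same unit: a carbon-carbon double bond whose inner carbon is also double-bonded to oxygen. The two molecules differ at the outer carbon: C2 has a hydrogen and one carbon substituent, whereas C7 has two carbon substituents and no hydrogen.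

Two bonds form, and each joins the outer carbon of one ketene to the oxygen-bearing carbon of the other. C2-C9 is one new bond, and C3-C7 is the other. C2-C3 drops to a single bond, and C7-C9 drops to a single bond. Both carbon-oxygen double bonds stand in the product as drawn, and every atom of the two ketenes is still there.

What is new in the product is a four-membered ring of carbon atoms, with the two ketone carbons C3 and C9 separated on each side by C2 and C7. C2 now bears its hydrogen and trifluoromethyl group as a stereocentre, and C7 is a stereocentre bearing methyl and isopropyl groups.

On geometries from B3LYP-D3(BJ)/def2-SVP throughout: electronic energies in the gas phase, with barriers from the separated molecules. 30.7 kcal/mol at B3LYP/def2-SVP, 23.5 kcal/mol at B3LYP-D3(BJ)/def2-SVP: this step's barrier moves by -7.2 kcal/mol between the two. Its class, 99 steps computed alike, has a median of -6.1 kcal/mol for that change, with eight of ten from -8.0 kcal/mol to -4.8 kcal/mol: this step lies inside that span. A next step of this class computed alike: its barrier at B3LYP/def2-SVP plus the class's median, give or take 1.9 kcal/mol, is what to expect at B3LYP-D3(BJ)/def2-SVP: it held in eight of ten or more of these steps. Held against this step: the sum, 24.6 kcal/mol, lies 1.1 kcal/mol from the barrier at B3LYP-D3(BJ)/def2-SVP, 23.5 kcal/mol: inside the allowance.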